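`F/[CH:7]=[CH:1]/[CH:6]=[CH:5]/COC/[CH:9]=[CH:3]/Cl`

A: Start with the drawing. Fluorine sits on C7 and chlorine on C3, and a tether of methylene, oxygen and methylene links C5 to C9. The step as drawn is `F/[CH:7]=[CH:1]/[CH:6]=[CH:5]/COC/[CH:9]=[CH:3]/Cl>>F[C@@H:7]1[CH:1]=[CH:6][C@@H:5]2COC[C@@H:9]2[C@H:3]1Cl`.

B: What does the drawing demand?

A: C7-C3 and C5-C9 form. C1-C6 rises to a double bond, while C7-C1, C6-C5 and C3-C9 drop to single bonds. The product holds a six-membered carbon ring fused to a five-membered ring containing the oxygen.

B: So what is this step called?

A: The step drawn here, read from left to right, is an intramolecular Diels-Alder reaction.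

B: What would one expect from the structures alone?

A: The forecaster reasoned that the extended diene must rotate before the cycloaddition proper. It thought the fluorine a poor donor. The forecaster judged the chlorine a mild activator. It concluded that the case would be close to an unactivated one. The forecaster argued that help from the short tether would be offset by the ring it closes.

B: And the energy of the product?

A: The forecaster reasoned that turning two pi bonds into two sigma bonds should release energy. It expected the fused framework to cost little. It also expected both halogens to be at least as comfortable on saturated carbons.

B: How high is the barrier in the calculation?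

A: The convention comes before any figure: unless something else is named, an energy here is an electronic energy at ωB97M-V/def2-TZVP on geometries from B3LYP-D3(BJ)/def2-SVP in the gas phase and a barrier is counted from the reactant at its lowest located minimum. The calculation gives a 28.1 kcal/mol barrier at ωB97M-V/def2-TZVP//B3LYP-D3(BJ)/def2-SVP in the gas phase, in electronic energy, above the reactant at its lowest located minimum. The blind forecast of 25.0 kcal/mol for the barrier in electronic energy above the reactant at its lowest located minimum at ωB97M-V/def2-TZVP//B3LYP-D3(BJ)/def2-SVP in the gas phase was 3.1 kcal/mol too low.

B: What about the other kinds of energy?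

A: Zero-point energy brings in a 28.8 kcal/mol barrier at ωB97M-V/def2-TZVP//B3LYP-D3(BJ)/def2-SVP in the gas phase, in electronic energy with zero-point energy, above the reactant at its lowest located minimum. Enthalpy comes to a 27.5 kcal/mol barrier at ωB97M-V/def2-TZVP//B3LYP-D3(BJ)/def2-SVP in the gas phase, in enthalpy, above the reactant at its lowest located minimum. The harmonic treatment of free energy arrives at a 32.1 kcal/mol barrier at ωB97M-V/def2-TZVP//B3LYP-D3(BJ)/def2-SVP in the gas phase, in free energy (harmonic, 1 M), above the reactant at its lowest located minimum.

B: And the soft vibrations?

A: In the treatment after Grimme, each vibration's entropy lies between that of a harmonic oscillator and that of a free rotor, a softer vibration standing closer to the rotor, while zero-point energy and enthalpy stay harmonic. That treatment yields a 31.1 kcal/mol barrier at ωB97M-V/def2-TZVP//B3LYP-D3(BJ)/def2-SVP in the gas phase, in free energy (low modes after Grimme, 1 M), above the reactant at its lowest located minimum.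

B: What do other levels give on the same geometries?

A: The barrier in electronic energy above the reactant at its lowest located minimum in the gas phase, always with the saddle point and the minima on both sides as optimised at B3LYP-D3(BJ)/def2-SVP, comes to 23.2 kcal/mol at B3LYP-D3(BJ)/def2-SVP, 29.8 kcal/mol at B3LYP/6-31G(d), 28.0 kcal/mol at M06-2X/def2-TZVP, 21.3 kcal/mol at PBE0-D3(BJ)/def2-SVP and 28.1 kcal/mol at ωB97M-V/def2-TZVP.

B: Where does the step lead?

A: The path has a -44.8 kcal/mol reaction energy at ωB97M-V/def2-TZVP//B3LYP-D3(BJ)/def2-SVP in the gas phase, in electronic energy, between the minima at the two ends of the path. The step also has a -42.4 kcal/mol reaction energy at ωB97M-V/def2-TZVP//B3LYP-D3(BJ)/def2-SVP in the gas phase, in electronic energy, between the reactant and the product, each at its lowest located minimum. The blind forecast of -38.0 kcal/mol for the reaction energy in electronic energy between the reactant and the product, each at its lowest located minimum at ωB97M-V/def2-TZVP//B3LYP-D3(BJ)/def2-SVP in the gas phase was 4.4 kcal/mol too high.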